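Look at the bonds that have to change in `O=[C:5]1[CH2:8][C@:6](c2cccc(F)c2)(C(F)(F)F)[O:4]1>>O=[C:5]=[CH2:8].Fc1cccc([C:6](C(F)(F)F)=[O:4])c1`. Two bonds break, C8-C6 and O4-C5. C8-C5 rises to a double bond, and C6-O4 rises to a double bond as well. Between atoms that were apart, nothing new forms.

What does the drawn reactant give you to work with? It holds a four-membered ring. Walk round it: O4 is joined to C5, C5 to C8, C8 to C6, and C6 back to O4. C5 carries the carbonyl oxygen outside the ring, C8 is a methylene carbon, and C6 bears the fluorophenyl ring and the trifluoromethyl group. Cut C8-C6 and O4-C5 and the ring comes apart into two molecules: C5 and C8 leave as the ketene, while C6 and O4 leave as the carbonyl compound, which keeps both groups of C6.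

As drawn, from left to right, this step is a [2+2] cycloreversion of a beta-lactone to a ketene and a carbonyl compound.

Where do the structures of the calculation come from? The saddle point and the minima on both sides were optimised at B3LYP-D3(BJ)/def2-SVP, the geometry's own level. Every other level you meet today is a single point on those structures. So two questions are open. How high is this saddle point above the ring? And how far does that number differ from one level to the next?

We need common ground for the energies: barriers are counted from the reactant at its lowest located minimum; unless something else is named they are given in electronic energy, in the gas phase, at B3LYP-D3(BJ)/def2-SVP.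

Start with the shifts. Begin with a change of basis set alone: going from B3LYP-D3(BJ)/def2-SVP to B3LYP-D3(BJ)/6-31G(d)//B3LYP-D3(BJ)/def2-SVP, in electronic energy in the gas phase, moves the barrier, counted from the reactant at its lowest located minimum, by 1.0 kcal/mol, which counts as about the same. What does a second change of basis set do? Going from B3LYP-D3(BJ)/def2-SVP to B3LYP-D3(BJ)/def2-TZVP//B3LYP-D3(BJ)/def2-SVP, in electronic energy in the gas phase, lowers the barrier, counted from the reactant at its lowest located minimum, by 2.8 kcal/mol. Now come three levels of another name. Take the basis set just used: going from B3LYP-D3(BJ)/def2-SVP to ωB97M-V/def2-TZVP//B3LYP-D3(BJ)/def2-SVP, in electronic energy in the gas phase, raises the barrier, counted from the reactant at its lowest located minimum, by 5.2 kcal/mol. Next in line: going from B3LYP-D3(BJ)/def2-SVP to ωB97X-D/6-311+G(d,p)//B3LYP-D3(BJ)/def2-SVP, in electronic energy in the gas phase, raises the barrier, counted from the reactant at its lowest located minimum, by 6.7 kcal/mol. And with the basis set of the geometry's own level: going from B3LYP-D3(BJ)/def2-SVP to ωB97X-D/def2-SVP//B3LYP-D3(BJ)/def2-SVP, in electronic energy in the gas phase, raises the barrier, counted from the reactant at its lowest located minimum, by 9.5 kcal/mol.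

You have the shifts, so what are the barriers themselves? Keeping the structures of the saddle point and of the minima on both sides as B3LYP-D3(BJ)/def2-SVP gave them, the barrier in electronic energy above the reactant at its lowest located minimum in the gas phase is 53.0 kcal/mol at B3LYP-D3(BJ)/def2-SVP, 52.0 kcal/mol at B3LYP-D3(BJ)/6-31G(d), 50.2 kcal/mol at B3LYP-D3(BJ)/def2-TZVP, 58.2 kcal/mol at ωB97M-V/def2-TZVP, 59.7 kcal/mol at ωB97X-D/6-311+G(d,p) and 62.5 kcal/mol at ωB97X-D/def2-SVP.

One question is left: what lies between the ring and the two separate molecules, and how far does that number differ from level to level? Begin with a reaction energy in electronic energy between the separate, relaxed molecules of the two sides at B3LYP-D3(BJ)/def2-SVP in the gas phase that comes to 31.0 kcal/mol. In the order you have just walked, you meet a reaction energy in electronic energy between the separate, relaxed molecules of the two sides at B3LYP-D3(BJ)/6-31G(d)//B3LYP-D3(BJ)/def2-SVP in the gas phase that comes to 31.7 kcal/mol. Next stands a reaction energy in electronic energy between the separate, relaxed molecules of the two sides at B3LYP-D3(BJ)/def2-TZVP//B3LYP-D3(BJ)/def2-SVP in the gas phase that comes to 24.2 kcal/mol. Then you reach a reaction energy in electronic energy between the separate, relaxed molecules of the two sides at ωB97M-V/def2-TZVP//B3LYP-D3(BJ)/def2-SVP in the gas phase that comes to 32.3 kcal/mol. After it comes a reaction energy in electronic energy between the separate, relaxed molecules of the two sides at ωB97X-D/6-311+G(d,p)//B3LYP-D3(BJ)/def2-SVP in the gas phase that comes to 31.5 kcal/mol. Last stands a reaction energy in electronic energy between the separate, relaxed molecules of the two sides at ωB97X-D/def2-SVP//B3LYP-D3(BJ)/def2-SVP in the gas phase that comes to 37.2 kcal/mol.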